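`CCO[C@@]1(C)C[C@@H:3]2[N:5]=[N:1][C@@:7]1(C)[N:9]=[N:2]2`

A: C7 carries a methyl group and C3 a hydrogen. C3 is bonded to a methylene, and C7 to the quaternary carbon bearing the ethoxy and methyl groups.

B: What else links those two carbons?

A: Two azo bridges, N5 to N1 and N9 to N2. The step is `CCO[C@@]1(C)C[C@@H:3]2[N:5]=[N:1][C@@:7]1(C)[N:9]=[N:2]2>>CCO[C@@]1(C)C[CH:3]=[N:5][N:1]=[C:7]1C.[N:2]#[N:9]`.

B: Which bonds change?

A: C7-N9 and N2-C3 break, and N9 and N2 leave as dinitrogen. C7-N1 rises to a double bond, C3-N5 rises to a double bond, and N5-N1 drops to a single bond. What remains, `CCO[C@@]1(C)CC=NN=C1C`, is a six-membered ring.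

B: What would one expect from the structures alone?

A: The forecaster reasoned that the departing azo bridge would need little reorganization to reach a triple bond. It reasoned that this change should release an enormous amount of energy. It expected the remaining ring to gain a conjugated system.

B: And the cost of getting there?

A: The forecaster expected an easy step whose cost would come from the partial loss of the two single bonds. The reaction energy should be strongly negative on account of the dinitrogen and the conjugation.

B: From where do we count?

A: Barriers are counted from the reactant at its lowest located minimum; unless something else is named they are given in electronic energy, in the gas phase, at ωB97M-V/def2-TZVP//B3LYP-D3(BJ)/def2-SVP. The calculation arrives at a barrier in electronic energy above the reactant at its lowest located minimum at ωB97M-V/def2-TZVP//B3LYP-D3(BJ)/def2-SVP in the gas phase that comes to 11.7 kcal/mol. For that height, the blind forecast of 11.0 kcal/mol for the barrier in electronic energy above the reactant at its lowest located minimum at ωB97M-V/def2-TZVP//B3LYP-D3(BJ)/def2-SVP in the gas phase lies 0.7 kcal/mol under the calculated value and counts as a hit.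

B: Is there a second starting point?

A: The minimum at the reactant end of the path is one, and the climb from it is a barrier in electronic energy above the minimum at the reactant end of the path at ωB97M-V/def2-TZVP//B3LYP-D3(BJ)/def2-SVP in the gas phase that comes to 11.7 kcal/mol.

B: What happens on the same geometries at the other levels?

A: With the saddle point and the minima on both sides kept as optimised at B3LYP-D3(BJ)/def2-SVP, the barrier in electronic energy above the reactant at its lowest located minimum in the gas phase comes to 8.8 kcal/mol at B3LYP-D3(BJ)/def2-SVP, 11.3 kcal/mol at PBE0-D3(BJ)/def2-TZVP, 12.0 kcal/mol at ωB97X-D/6-311+G(d,p) and 11.7 kcal/mol at ωB97M-V/def2-TZVP.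

B: And the shifts against the level of the geometries?

A: Set against B3LYP-D3(BJ)/def2-SVP, PBE0-D3(BJ)/def2-TZVP//B3LYP-D3(BJ)/def2-SVP raises the barrier, counted from the reactant at its lowest located minimum, by 2.5 kcal/mol, both in electronic energy in the gas phase. Beside that, set against B3LYP-D3(BJ)/def2-SVP, ωB97X-D/6-311+G(d,p)//B3LYP-D3(BJ)/def2-SVP raises the barrier, counted from the reactant at its lowest located minimum, by 3.2 kcal/mol, both in electronic energy in the gas phase.

B: What about the whole reaction, with dinitrogen gone?

A: The computed figure is a reaction energy in electronic energy between the separate, relaxed molecules of the two sides at ωB97M-V/def2-TZVP//B3LYP-D3(BJ)/def2-SVP in the gas phase that comes to -36.1 kcal/mol. The blind forecast of -52.0 kcal/mol for the reaction energy in electronic energy between the separate, relaxed molecules of the two sides at ωB97M-V/def2-TZVP//B3LYP-D3(BJ)/def2-SVP in the gas phase lies 15.9 kcal/mol under the calculated value.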